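What sits on the reacting atoms, as drawn in `COC(=O)[N:2]=[N+:4]=[N-:8].COC[C:3]#[C:7]C>>COC[c:3]1[n:2](C(=O)OC)[n:4][n:8][c:7]1C`? N2 carries the ester group, C3 carries the methoxymethyl group and C7 a methyl group, while N8 is the bare end of the azide `COC(=O)[N:2]=[N+:4]=[N-:8]`. Two bonds must form, N2-C3 and N8-C7, and the product `COCc1c(C)nnn1C(=O)OC` is a ring of five atoms. As drawn, from left to right, this step is a 1,3-dipolar cycloaddition of an azide to an alkyne.

What should set the height of the climb? From the structures one would expect it to depend on how well the frontier orbitals of the two partners match and on how far the alkyne must bend and the azide must kink. The forecaster reasoned that the ester group would activate the azide, and it reasoned that the two alkyl groups on the alkyne would push the barrier up. The forecaster expected a barrier somewhat above that of the simplest azide-alkyne pair. The forecaster expected a strongly exothermic step that trades two weak pi interactions for two sigma bonds. The forecaster thought that the acyl group on the ring nitrogen would take back a little of that gain.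

A sceptic first asks what a quoted number counts. The level is ωB97M-V/def2-TZVP//B3LYP-D3(BJ)/def2-SVP in the gas phase, the energies are given in electronic energy and a barrier is counted from the separated molecules, unless something else is named. How high is the saddle point, then? The calculation finds a barrier of 20.3 kcal/mol at ωB97M-V/def2-TZVP//B3LYP-D3(BJ)/def2-SVP in the gas phase, in electronic energy, above the separated molecules. On the height of that saddle point, the blind forecast of 23.0 kcal/mol for the barrier in electronic energy above the separated molecules at ωB97M-V/def2-TZVP//B3LYP-D3(BJ)/def2-SVP in the gas phase came out 2.7 kcal/mol too high.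

Where else can the count start? The partners also meet in a complex at the reactant end of the path, and the same saddle point carries a barrier of 24.7 kcal/mol at ωB97M-V/def2-TZVP//B3LYP-D3(BJ)/def2-SVP in the gas phase, in electronic energy, above the complex of the two partners. How far apart do the two zeros lie? Counted from the complex of the two partners the barrier in electronic energy at B3LYP-D3(BJ)/def2-SVP in the gas phase is 7.1 kcal/mol higher than counted from the separated molecules. Keep basis-set superposition in mind: with a double-zeta basis, partners that sit close use each other's basis functions, so the complex and the saddle point both come out a few kcal/mol too low relative to the separated molecules.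

Does the height survive a change of method on one set of geometries? One set of structures, the saddle point and the minima on both sides as optimised at B3LYP-D3(BJ)/def2-SVP, gives a barrier in electronic energy above the separated molecules in the gas phase of 13.6 kcal/mol at B3LYP-D3(BJ)/def2-SVP, 18.1 kcal/mol at M06-2X/6-31G(d), 20.0 kcal/mol at ωB97X-D/6-311+G(d,p), 18.4 kcal/mol at ωB97X-D/def2-SVP and 20.3 kcal/mol at ωB97M-V/def2-TZVP. How far does each method move the number? Set against B3LYP-D3(BJ)/def2-SVP, M06-2X/6-31G(d)//B3LYP-D3(BJ)/def2-SVP raises the barrier, counted from the separated molecules, by 4.5 kcal/mol; both barriers are in electronic energy in the gas phase. Next, set against B3LYP-D3(BJ)/def2-SVP, ωB97X-D/def2-SVP//B3LYP-D3(BJ)/def2-SVP raises the barrier, counted from the separated molecules, by 4.8 kcal/mol; both barriers are in electronic energy in the gas phase. Last, set against B3LYP-D3(BJ)/def2-SVP, ωB97X-D/6-311+G(d,p)//B3LYP-D3(BJ)/def2-SVP raises the barrier, counted from the separated molecules, by 6.4 kcal/mol; both barriers are in electronic energy in the gas phase.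

Where does the step lead? The path ends with a reaction energy of -61.5 kcal/mol at ωB97M-V/def2-TZVP//B3LYP-D3(BJ)/def2-SVP in the gas phase, in electronic energy, between the minima at the two ends of the path. The method of the geometries has a reaction energy of -60.3 kcal/mol at B3LYP-D3(BJ)/def2-SVP in the gas phase, in electronic energy, between the minima at the two ends of the path. The two sides yield a reaction energy of -65.8 kcal/mol at ωB97M-V/def2-TZVP//B3LYP-D3(BJ)/def2-SVP in the gas phase, in electronic energy, between the separate, relaxed molecules of the two sides. The blind forecast of -58.0 kcal/mol for the reaction energy in electronic energy between the separate, relaxed molecules of the two sides at ωB97M-V/def2-TZVP//B3LYP-D3(BJ)/def2-SVP in the gas phase came out 7.8 kcal/mol too high.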